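`FC(F)(F)c1cccc(CC[S@H+:1][SiH2-:8])c1>>FC(F)(F)c1cccc(CC[S:1][SiH3:8])c1`

`COc1cccc(CC[S@@H+:1][SiH2-:8])c1>>COc1cccc(CC[S:1][SiH3:8])c1`

Taken from left to right as drawn, each of the two reactions is a shift of a hydrogen from sulfur to silicon in the Lewis adduct of a silylene with a single thiol molecule, the second half of the insertion into the S-H bond, computed in the gas phase.

The single change between the two structures is the group on the benzene ring: a trifluoromethyl group in the 3-(trifluoromethyl)phenyl member, a methoxy group in the 3-methoxyphenyl member. On the left-hand side of each reaction stands the adduct, in which the benzene ring carries a two-carbon chain that ends at sulfur S1. S1 bears a formal positive charge and is bonded to H1 and to silicon Si8; Si8 bears a formal negative charge and carries two other hydrogens. On the right-hand side stands a neutral molecule: S1 is bonded to the chain and to Si8, and Si8 carries three hydrogens, the former H1 among them. In both reactions the right-hand side has the Si8-H1 bond, absent on the left-hand side, and the S1-H1 bond is gone. The changed group sits on the same ring carbon on both sides of each reaction, meta to the chain. It stands neither on an atom whose bonds change nor next to one, but further off: the ring and the two-carbon chain separate it from S1, and Si8 lies one bond beyond S1.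

Reactants and products keep the structures optimised at B3LYP-D3(BJ)/def2-SVP, where their harmonic frequencies are computed as well; either member's reaction energy is a difference between the reactant and the product, each at its lowest located minimum: right-hand side less left-hand side; the four reaction energies are computed at B3LYP-D3(BJ)/def2-SVP for the gas phase; a difference of 1.0 kcal/mol or less is too close to call; above that, the lower reaction energy is the more negative or less positive one; the conditions behind a free energy are an ideal gas at 1 atm for each molecule, and 298.15 K. The 3-(trifluoromethyl)phenyl member's reaction energy in electronic energy amounts to -42.8 kcal/mol, the 3-methoxyphenyl member's to -43.9 kcal/mol; the two differ by 1.1 kcal/mol, with the 3-methoxyphenyl member the lower. In free energy the 3-(trifluoromethyl)phenyl member shows a reaction energy of -41.7 kcal/mol, the 3-methoxyphenyl member one of -41.4 kcal/mol; the two differ by 0.3 kcal/mol: too close to call. The 3-methoxyphenyl member's reaction energy less the 3-(trifluoromethyl)phenyl member's equals the energy of an exchange on paper, in which the 3-methoxyphenyl member's reaction runs forwards and the 3-(trifluoromethyl)phenyl member's backwards. As the kind of energy changes, the 3-(trifluoromethyl)phenyl member's reaction energy shifts by +1.1 kcal/mol, the 3-methoxyphenyl member's by +2.5 kcal/mol; the difference reads -1.1 kcal/mol in electronic energy and +0.3 kcal/mol in free energy and so changes by 1.4 kcal/mol. For 123 counted pairs from 117 reactions of the class, 0.6 kcal/mol is the median size of a difference's change, 1.2 kcal/mol that of a reaction energy's shift; in eight pairs out of ten the change is 1.3 kcal/mol or less; 60 pairs can be ranked in electronic energy, and in free energy the ranking is unchanged in 30, reversed in none and lost, as too close, in 30; this pair was itself counted for the class. If a further pair from the class is to be judged, take the difference in free energy to be its value in electronic energy: within 1.3 kcal/mol of that value eight times out of ten; the ranking is kept in 30 of 60 ranked pairs; single reaction energies are shifted at least twice as much, 1.2 kcal/mol against 0.6 kcal/mol in the median; agreement between the two settings is counted; the accuracy of the harmonic treatment is a separate matter. For this pair the rule is off by 1.4 kcal/mol, a miss outside the 1.3 kcal/mol that covers eight pairs in ten; the 3-methoxyphenyl member lies lower in electronic energy, while in free energy no lower member can be named.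

How often such an estimate holds was counted on some computed cases of the class; for further cases it may hold less often.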